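The bonds to be made and broken carry their atom labels in the reaction as drawn: `C1C[C:2](=[O+:3][O-:1])C1.Clc1ccccc1C[SH:8]>>Clc1ccccc1C[S:8][C:2]1([O:3][OH:1])CCC1`. As drawn, from left to right, this step is an addition of the S-H bond of a single thiol molecule across a carbonyl oxide, computed in the gas phase. Two bonds form, C2-S8 and O1-H8, and one bond, S8-H8, breaks. On the left stand two molecules. The carbonyl oxide is built on a four-membered ring of carbon atoms: C2 is the ring atom that bears the oxygen chain, and the other three ring members are methylene groups. C2 is doubly bonded to O3, O3 carries a formal positive charge, and the terminal atom O1, singly bonded to O3, carries a formal negative charge. The thiol is a benzene ring with two neighbouring substituents, a chlorine atom and a methylene group; that methylene carbon bears S8, and S8 bears H8. On the right stands one neutral molecule, which holds every atom of the two reactants. C2-O3 drops to a single bond. C2 has four single bonds in the product, to S8, to O3 and to its two ring neighbours. H8 passes from S8 to O1, and the oxygen chain ends in a hydroperoxy group, with O3 bonded to O1 and O1 bonded to the former H8. S8 links C2 to the methylene carbon on the benzene ring, as the sulfur atom of a thioether. The formal charges of O3 and O1 are gone in the product. The energies are electronic, in the gas phase; a reaction energy is the difference between the separate, relaxed molecules of the two sides; one set of geometries, optimised at B3LYP-D3(BJ)/def2-SVP, serves both levels. At B3LYP/def2-SVP this step's reaction energy is -40.2 kcal/mol; at B3LYP-D3(BJ)/def2-SVP it is -50.4 kcal/mol; the shift is -10.2 kcal/mol. In this class, with 92 steps counted, the shift has a median of -8.5 kcal/mol, eight of ten from -9.9 kcal/mol to -7.4 kcal/mol; this step is among those counted and lies under that span. For a further step in this class, the reaction energy at B3LYP-D3(BJ)/def2-SVP is estimated as the one at B3LYP/def2-SVP less 8.5 kcal/mol; 1.4 kcal/mol is the margin (how far that span reaches from its median); that margin is on the change of level alone. This step by the rule: -40.2 kcal/mol less 8.5 kcal/mol comes to -48.7 kcal/mol, where B3LYP-D3(BJ)/def2-SVP gives -50.4 kcal/mol; the two values lie 1.7 kcal/mol apart, outside the margin; if the 8.5 kcal/mol is left out, the gap comes to 10.2 kcal/mol.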